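Notes to self, starting at the reactant end of the path, with every bond still as drawn. The reactant is `N[NH:7][C:8](=[O:1])[CH:5]1N=[CH:9]1`: a three-membered ring made of C5, C9 and a nitrogen, with the double bond between that nitrogen and C9. C5 carries the carbonyl carbon C8, C8 carries O1 and the nitrogen N7, and N7 carries a terminal amino group. The product is `N[NH:7]/[CH:9]=N/[CH:5]=[C:8]=[O:1]`, an open chain with a ketene end.

Reading the two drawings against each other gives the list of changes. C9-N7 forms. C9-C5 breaks, which opens the small ring. N7-C8 breaks, so the hydrazine unit leaves the carbonyl carbon and ends up on C9. C8-C5 rises to a double bond. The reacting atoms N7, C8, C5 and C9 make a ring of four atoms at the transition state.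

Questions to carry along. Where on the path does the transition state lie? How high is it? Does the ring bond C9-C5 change along with the other two bonds, or at a different point of the path?

Conventions, once: bond orders are Wiberg bond orders in the IAO basis, and energies are given in electronic energy at B3LYP-D3(BJ)/def2-SVP in the gas phase, unless something else is named, and a barrier is counted from the minimum at the reactant end of the path.

What to look at near the start of the stretch is how distant N7 still is from C9, and what the two bonds that must go look like. In the calculation, 1% into the stretch of the path in which the bonds change, the electronic energy at B3LYP-D3(BJ)/def2-SVP in the gas phase stands at 12.5 kcal/mol above the minimum at the reactant end of the path; C9-N7 is 2.59 Å long (bond order 0.04), C9-C5 is 1.46 Å long (0.96), N7-C8 is 1.42 Å long (1.04).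

Next thing to check is the top of the profile. The same three bonds are the ones to read there: the new link from N7 to C9, the old link from N7 to C8, and the ring bond. On the location, the transition state lies at 76% of the stretch of the path in which the bonds change. At that place, 76% into the stretch of the path in which the bonds change, the electronic energy at B3LYP-D3(BJ)/def2-SVP in the gas phase stands at 50.6 kcal/mol above the minimum at the reactant end of the path; C9-N7 is 1.45 Å long (bond order 0.94), C9-C5 is 1.59 Å long (0.66), N7-C8 is 2.16 Å long (0.25).

That leaves the question of sequence for the ring bond against the bond that forms. As the computed bond orders have it, along the path C9-N7 changes before C9-C5. The same question for the ring bond against the amide bond: along the path C9-C5 lags behind N7-C8.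

Is the whole thing one continuous event or is there a stop on the way? Here the path runs in one stage.

Finally the height. The path's own top corresponds to a barrier of 50.6 kcal/mol in electronic energy above the minimum at the reactant end of the path at B3LYP-D3(BJ)/def2-SVP in the gas phase. A single-point energy on the same geometries yields a barrier of 51.6 kcal/mol in electronic energy above the minimum at the reactant end of the path at ωB97M-V/def2-TZVP//B3LYP-D3(BJ)/def2-SVP in the gas phase.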